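What is the barrier of this step in two kinds of calculation, and what does that tell me for a next step of its class?

Look at the groups on the reacting atoms in `CC(C)[C:1](=[CH2:3])[N-:5][N+:6]#[C:7]C>>CC(C)[C:1]1=[N:5][N:6]=[C:7](C)[CH2:3]1`. As drawn, from left to right, this step is a 1,5-electrocyclisation of an N-vinyl nitrile imine.

The reactant is an open chain with five reacting atoms, linked in the order C3, C1, N5, N6, C7. C3 is a terminal methylene carbon: it bears two hydrogens and is joined by a double bond to C1. C1 carries an isopropyl group and has no hydrogen of its own; its remaining bond goes to N5. N5 bears the formal negative charge and has a single bond to N6. N6 bears the formal positive charge and is joined by a triple bond to C7. C7 carries a methyl group. The chain therefore has a bare methylene carbon at one end and a methyl-bearing carbon at the other, and these two ends, C3 and C7, share no bond in the reactant.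

Those two ends are where the new connection is made: the C7-C3 bond forms. It is the one bond that forms, and no bond breaks. The C1-C3 bond drops to a single bond. The N5-C1 bond rises to a double bond. C7-N6, drawn as a triple bond in the reactant, is drawn as a double bond in the product.

What is new in the product is a neutral five-membered ring, closed by the C7-C3 bond. C3 is now a ring methylene carbon, and neither ring nitrogen bears a formal charge.

On geometries from B3LYP-D3(BJ)/def2-SVP throughout: electronic energies in the gas phase, with barriers from the reactant at its lowest located minimum. The barrier of this step: 18.0 kcal/mol at B3LYP-D3(BJ)/def2-SVP; 16.6 kcal/mol at B3LYP-D3(BJ)/def2-TZVP; the move, -1.4 kcal/mol. Eight of ten of the 99 steps of its class computed alike show a move between -1.5 kcal/mol and -0.8 kcal/mol, with a median of -1.2 kcal/mol: this step lies inside that span. What to allow for on a next step of this class computed alike: 0.4 kcal/mol around the barrier at B3LYP-D3(BJ)/def2-SVP with the class's median added, as in eight of ten or more of these steps. For this step too the sum came within the allowance: 16.8 kcal/mol, 0.2 kcal/mol from its barrier at B3LYP-D3(BJ)/def2-TZVP; with nothing added the two barriers lie 1.4 kcal/mol apart; this step is itself among the 99 steps counted.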